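The forecaster had the drawn structures, the list of bonds that change, and the name of the method to go on. It had no energy, no optimised geometry and no bond order from any calculation.

The reactant is `[H]/N=[CH:1]\[C:4](=[O:7])[NH2:6]`. The carbonyl carbon C4 carries O7 and the amino nitrogen N6, and it is bonded to the imine carbon C1. The products are `[O+:7]#[C-:4]` and `[H]/N=[CH:1]\[NH2:6]`. Setting the two sides next to each other, C4-C1 breaks, C4-N6 breaks, and N6-C1 forms. The amino group therefore sits on C4 in the reactant and on C1 in the product, while C4 and O7 make up carbon monoxide. At the saddle point the reacting atoms C1, C4 and N6 form a ring of three atoms.

The forecaster reasoned that squeezing a shift of the amino group into such a tight triangle should be very costly. It also argued that the amide would have to give up the stabilising interplay between N6 and the carbonyl group. Two things, the forecaster thought, should take something off the price. It reasoned that the lone pair on N6 could begin to donate toward C1, and that C1 as part of the imine double bond should be able to accept it. The forecaster expected the energy balance of the whole step to be close to even, and it guessed a barrier toward the milder side of its range.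

On geometry, the forecaster expected C4-C1 to be clearly stretched beyond an ordinary single bond, since it pictured C4 turning into carbon monoxide. It expected N6 to have swung in toward C1 while partly kept by C4. With a high barrier and a near-even balance, the forecaster judged that the transition state should be central.

Bond orders (Wiberg, IAO basis) and IAO charges are ours, at B3LYP-D3(BJ)/def2-SVP on the geometries of the RGD1 data set. The saddle point and the energies are that set's own: electronic energies at B3LYP-D3/TZVP in the gas phase, each side as the set optimised it, each molecule on its own. The set assigned the saddle point to this reaction with a trained classifier, and it reports no path followed from it at a DFT level.

The triangle comes first. The optimised saddle point has N6-C1 measuring 1.72 Å at the transition state. For this new bond, the forecast of 1.80 Å for N6-C1 is 0.08 Å longer than the calculated value and counts as a hit. The carbon-carbon side of the ring comes out with C4-C1 measuring 1.67 Å. The forecast of 1.90 Å for C4-C1 is 0.23 Å longer than the calculated value. The third side is C4-N6 measuring 1.78 Å.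

The bond orders describe the same picture in another currency. Between the two bonds that hold C4 in place, the bond order of C4-C1 at the transition state, 0.69, is larger than that of C4-N6, 0.59. The carbonyl bond shows a C4-O7 bond order of 2.15 at the transition state. As shares of the change between reactant and product, N6-C1 has made 51% of its change in bond order, and C4-N6 has made 52% of its change in bond order. For the carbon-carbon bond, C4-C1 has made 27% of its change in bond order. Comparing the two bonds that break, at the transition state, C4-N6 is further along than C4-C1. Over the whole ring, on average the three forming and breaking bonds stand at 43% of their change in bond order at the transition state. On where that places the saddle point, the blind forecast that the transition state would be central holds: the saddle point is central.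

Now the energies. The balance between the two sides is a reaction energy of 14.4 kcal/mol. At this level, with the products taken separately, the step is more uphill than the near-even balance the forecaster expected. For the back reaction, putting carbon monoxide into the amidine, the calculation finds a 71.9 kcal/mol reverse barrier above the separate products. In the forward direction the climb comes out as an 86.3 kcal/mol barrier above the reactant. Against that figure, the blind forecast of 80.0 kcal/mol for the barrier lies 6.3 kcal/mol under the calculated value.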